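`C/[N+:9]([CH2-:8])=[CH:6]/C#N.C[C:2]#[C:5]CO`

Two carbon-carbon bonds have to be made: C6-C5 forms and C8-C2 forms. No bond of the drawn structures is broken outright. The first partner, `C/[N+:9]([CH2-:8])=[CH:6]/C#N`, carries a formal negative charge on the methylene carbon C8 and a formal positive charge on N9. N9 bears a methyl group and is drawn with a double bond to C6. C6 in turn holds one hydrogen atom and the cyano group. The three atoms C8, N9 and C6 make up the chain whose two ends are to be bonded. The second partner, `C[C:2]#[C:5]CO`, is an alkyne. Its carbon C2 bears a methyl group, and its carbon C5 bears the hydroxymethyl group. In the product, `C[N:9]1[CH2:8][C:2](C)=[C:5](CO)[C@@H:6]1C#N`, the five atoms N9, C8, C2, C5 and C6 are joined into one ring. The formal charges are gone, and C6 has become a stereocentre that still carries the cyano group. Within the alkyne, C5-C2 drops from a triple bond to a double bond as drawn, and within the first partner, N9-C6 drops from a double bond to a single bond.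

The structures leave several things open. How high does the energy stand at the top of the path? Where on the path does the transition state lie? How far has each of the two new bonds come at a given point, and does the path run through one stage or through several?

Two conventions are needed for what comes next. On the energies, energies are given in electronic energy at B3LYP-D3(BJ)/def2-SVP in the gas phase, unless something else is named, and a barrier is counted from the complex of the two partners. On the bonds, the bond orders are of Wiberg's kind, in the IAO basis and the charges are IAO charges.

The place to start is the reactant end, with the two pairs of carbon atoms that are to be joined and the distance across each gap. In the calculation, 3% into the stretch of the path in which the bonds change, the electronic energy at B3LYP-D3(BJ)/def2-SVP in the gas phase stands at 4.4 kcal/mol above the complex of the two partners; C6-C5 is 2.80 Å long (bond order 0.06), C8-C2 is 2.69 Å long (0.07).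

The next thing to look at is the top of the path. For its position, the transition state comes at 29% of the stretch of the path in which the bonds change. There the climb comes out as a 7.8 kcal/mol barrier in electronic energy above the complex of the two partners at B3LYP-D3(BJ)/def2-SVP in the gas phase. A single-point energy on the same geometries yields an 8.8 kcal/mol barrier in electronic energy above the complex of the two partners at ωB97M-V/def2-TZVP//B3LYP-D3(BJ)/def2-SVP in the gas phase. As for its character, judged by how far the bond changes have come, the transition state is early.

How does each new bond proceed along the stretch? For the bond at the cyano-bearing carbon, C6-C5 is half changed at 55% of the stretch of the path in which the bonds change. For the bond at the methylene end, C8-C2 is half changed at 45% of that stretch. On the shape of the whole, the path has a single stage.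

What remains is the product end, where the ring of the drawn product is to be recognised in the two carbon-carbon distances and their bond orders, and where the energy tells how the closed ring stands against the starting complex. The computed path shows that 98% into the stretch of the path in which the bonds change, the electronic energy at B3LYP-D3(BJ)/def2-SVP in the gas phase stands at 47.2 kcal/mol below the complex of the two partners; C6-C5 is 1.63 Å long (bond order 0.90), C8-C2 is 1.54 Å long (0.97).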